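Question: for the step `C[N+:9](=[CH2:7])[B-:8](F)(F)[CH2:4]/[CH:1]=[CH:6]/C>>C[N:9]([CH2:7][C@@H:6](C)[CH:1]=[CH2:4])[B:8](F)F`, which bonds change, where does the transition state lie, and what energy does the step take?

C6-C7 forms and C4-B8 breaks. As drawn, from left to right, this step is a transfer of the allyl group from boron to the imine carbon within the adduct of an allylborane with an imine, over a ring of six, giving an aminoborane. The drawn structures ask for more than these two bonds: C1-C4 rises to a double bond, while C6-C1 and N9-C7 each drop to a single bond. C6 carries a methyl group, and C7 is a methylene end on N9. N9 also bears a methyl group and a formal positive charge in the reactant. B8 bears two fluorine atoms and a formal negative charge, and neither formal charge remains in the product as drawn. C6 reaches C7 through C1, C4, B8 and N9, so the new bond closes a ring of six atoms.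

Two questions are open. Do the making of C6-C7 and the loss of C4-B8 run in one stage, or does one wait for the other? How far has each come at the transition state?

Start with the bond that has to go: the calculation has C4-B8 measuring 1.63 Å at the reactant end of the path. The bond being made ends as C6-C7 measuring 1.55 Å at the product end of the path. Between these two ends stands the saddle point, where the six ring atoms lie in a boat, with lengths of 2.11 Å for C6-C7 and 1.90 Å for C4-B8 at the transition state. The motion there is a single imaginary frequency of 442i cm-1, and in that motion C6-C7 makes up 49% of the stretching of the two forming and breaking bonds in the imaginary mode, while C4-B8 makes up 51% of the stretching of the two forming and breaking bonds in the imaginary mode.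

For the progress of each bond, by bond order is meant the Wiberg bond order in the IAO basis, by charge the IAO charge, at B3LYP-D3(BJ)/def2-SVP. The saddle point has C6-C7 with a bond order of 0.44 at the transition state and C4-B8 with a bond order of 0.53. Put on the scale of the whole path, C6-C7 stands at 44% of its change in bond order, and C4-B8 stands at 39% of its change in bond order. On average the two forming and breaking bonds stand at 42% of their change in bond order, and this is a central transition state. Along the path C6-C7 and C4-B8 change together, and the path has a single stage.

Around the ring, the optimised structure has C1-C4 with a bond order of 1.36 at the transition state, C6-C1 with a bond order of 1.43 and N9-C7 with a bond order of 1.38. Drawn single on both sides, the remaining ring bond appears as N9-B8 with a bond order of 0.89.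

What remains is the energy. For all that comes now, the level is B3LYP-D3(BJ)/def2-TZVP//B3LYP-D3(BJ)/def2-SVP in the gas phase, the energies are given in electronic energy with zero-point energy and a barrier is counted from the reactant at its lowest located minimum, unless something else is named. The climb to the saddle point comes out in the calculation as a barrier of 13.1 kcal/mol above the reactant at its lowest located minimum, in electronic energy with zero-point energy at B3LYP-D3(BJ)/def2-TZVP//B3LYP-D3(BJ)/def2-SVP in the gas phase. The step ends, as computed, with a -21.6 kcal/mol reaction energy between the reactant and the product, each at its lowest located minimum, in electronic energy with zero-point energy at B3LYP-D3(BJ)/def2-TZVP//B3LYP-D3(BJ)/def2-SVP in the gas phase.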